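I look at what sits on the reacting atoms: `CCC[C:7]#[N+:5][S-:8].CO[CH:3]=[CH2:6]>>CCC[C:7]1=[N:5][S:8][CH2:6][C@H:3]1OC`. A propyl group sits on C7. C7 is triply bonded to N5, and S8 hangs on N5. N5 bears the formal plus charge and S8 the formal minus charge. A methoxy group sits on C3, and C3 is doubly bonded to C6, a bare methylene end.

As drawn, from left to right, this step is a 1,3-dipolar cycloaddition of a nitrile sulfide to an alkene.

Partner A is `CCC[C:7]#[N+:5][S-:8]`, which bears N5, C7 and S8, and partner B is `[CH2:6]=[CH:3]OC`, which bears C3 and C6.

I read the changes off the drawing. Two bonds form: C7-C3 and S8-C6. C7-N5 drops to a double bond, and C3-C6 drops to a single bond. The new ring has five atoms.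

Now I follow the forecaster through the structures. The forecaster reasoned that the methoxy group would polarize the alkene. It reasoned that C6 would be the electron-rich carbon and that C3 would carry the partial positive charge. It thought that C7 would be the electron-poor end of the dipole and that S8 would be the electron-rich end. The forecaster concluded that this pairing would be electronically mismatched. The barrier should then sit a bit above that of a well-matched case. The forecaster reasoned that the reactive dipole and the raised frontier orbital of the alkene would work against that mismatch. The forecaster expected S8-C6 to be further along than C7-C3 at the transition state. It reasoned that large soft sulfur would engage C6 readily and that C7-C3 would wait for density from that contact. It guessed S8-C6 to be the longer of the two forming bonds at the saddle point.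

I turn to the calculation. I check the saddle point, and it has a single imaginary frequency of 410i cm-1. The optimised structure has C7-C3 at 2.15 Å and S8-C6 at 2.68 Å at the transition state.

On the carbon-carbon contact, the forecast of 2.25 Å for C7-C3 was 0.10 Å too long, which counts as a hit. The forecast of 2.35 Å for S8-C6 was 0.33 Å too short.

How far has each bond come? The bond orders are of Wiberg's kind, in the IAO basis and the charges are IAO charges, at B3LYP-D3(BJ)/def2-SVP. The bond order of C7-C3 at the transition state, 0.33, and that of S8-C6, 0.30, are about the same. C7-C3 has covered 35% of the way to its product bond order at the transition state, and S8-C6 has covered 31% of the way to its product bond order.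

The blind forecast that S8-C6 would be further along than C7-C3 at the transition state stays open: the calculation does not settle it.

I place the saddle point on the path. The saddle point is early, and on average the two forming bonds stand at 33% of their change in bond order at the transition state. The path runs in one stage.

Now the height. Energies are given in electronic energy at ωB97M-V/def2-TZVP//B3LYP-D3(BJ)/def2-SVP in the gas phase, unless something else is named, and a barrier is counted from the separated molecules. The climb comes out as a 13.1 kcal/mol barrier in electronic energy above the separated molecules at ωB97M-V/def2-TZVP//B3LYP-D3(BJ)/def2-SVP in the gas phase.

The blind forecast of 15.0 kcal/mol for the barrier in electronic energy above the separated molecules at ωB97M-V/def2-TZVP//B3LYP-D3(BJ)/def2-SVP in the gas phase was 1.9 kcal/mol too high, which counts as a hit.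

Which way do the frontier orbitals pair up? The gap from the HOMO of partner A to the LUMO of partner B at B3LYP-D3(BJ)/def2-SVP, 6.6 eV, is larger than the gap from the HOMO of partner B to the LUMO of partner A at B3LYP-D3(BJ)/def2-SVP, 6.1 eV.

What does it cost to bend each partner into shape? The electronic distortion energy of partner B at B3LYP-D3(BJ)/def2-SVP in the gas phase, 7.5 kcal/mol, is smaller than that of partner A, 19.0 kcal/mol. The bent partners then meet with an electronic interaction energy of -18.7 kcal/mol between the two distorted partners at the transition state at B3LYP-D3(BJ)/def2-SVP in the gas phase.

I finish at the end of the step, the closed ring, with a -45.4 kcal/mol reaction energy in electronic energy between the separate, relaxed molecules of the two sides at ωB97M-V/def2-TZVP//B3LYP-D3(BJ)/def2-SVP in the gas phase.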